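`C[C:9](=[O:10])[CH:6]=[C:3]=[O:1].C[C:7](CC(F)F)=[O:4]>>C[C:9]1=[CH:6][C:3](=[O:1])[O:4][C@@:7](C)(CC(F)F)[O:10]1`

`Cl[C:9]([CH:6]=[C:3]=[O:1])=[O:10].C[C:7](CC(F)F)=[O:4]>>C[C@:7]1(CC(F)F)[O:10][C:9](Cl)=[CH:6][C:3](=[O:1])[O:4]1`

Taken from left to right as drawn, the one reaction is a [4+2] cycloaddition of an alpha-oxoketene with a carbonyl compound to a 1,3-dioxin-4-one and so is the other.

The single change between the two: C9 carries a methyl group in the methyl member and a chloro group in the chloro member. In both members the left-hand side holds two separate molecules: the alpha-oxoketene, with the chain O10, C9, C6, C3, O1, and the carbonyl compound, with C7 double-bonded to O4. The right-hand side holds one molecule, with a six-membered ring running O10, C9, C6, C3, O4, C7. The ring closes through two new bonds: O10-C7 forms, and C3-O4 forms. O10-C9 drops to a single bond, C7-O4 drops to a single bond, and C6-C3 drops to a single bond, while C9-C6 rises to a double bond. The changed group sits on C9 on both sides, directly on an atom whose bonds change. On the left-hand side C9 is a carbonyl carbon bonded to O10, an end of the new bond O10-C7. On the right-hand side C9 is a ring carbon, joined to O10 and C6, and C6 separates it from C3, an end of the new bond C3-O4.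

Lower means more negative or less positive, and a lower member is named only where the two differ by more than 1.0 kcal/mol; reactants and products keep their gas-phase structures, and the solvent model is applied to these in a single-point calculation; one definition serves both members: right-hand side less left-hand side, taken between the separate, relaxed molecules of the two sides; what is compared throughout is the electronic reaction energy at B3LYP-D3(BJ)/def2-SVP.

For the reaction energy in the gas phase the calculation returns -31.7 kcal/mol for the methyl member and -19.4 kcal/mol for the chloro member; the two differ by 12.3 kcal/mol, with the methyl member the lower.

The methyl member's reaction energy in a conductor-like polarizable continuum model of acetonitrile amounts to -28.5 kcal/mol, the chloro member's to -16.4 kcal/mol: a difference of 12.1 kcal/mol, and the methyl member lies lower.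

The difference, the chloro member's reaction energy less the methyl member's, is itself a reaction energy: that of a formal exchange, the chloro member's reaction run forwards and the methyl member's run backwards.

Putting the conductor-like model of acetonitrile in place of the gas phase shifts the methyl member's reaction energy by +3.2 kcal/mol and the chloro member's by +3.0 kcal/mol; the difference was +12.3 kcal/mol and becomes +12.1 kcal/mol: a change of 0.2 kcal/mol.

Within the class (824 counted pairs from 468 reactions), by size, reaction energies shift by 1.7 kcal/mol in the median and differences change by 0.5 kcal/mol; eight in ten differences change by no more than 1.1 kcal/mol; 551 pairs can be ranked in the gas phase, and in the conductor-like model of acetonitrile the ranking is unchanged in 502, reversed in 1 and lost, as too close, in 48; this pair is part of that count.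

Given a further pair from this class, carry the difference in the gas phase over unchanged; eight times out of ten the difference in the conductor-like model of acetonitrile lies within 1.1 kcal/mol of that; in 502 of the 551 ranked pairs the lower member stays the same; single reaction energies are shifted at least twice as much, 1.7 kcal/mol against 0.5 kcal/mol in the median; agreement between the two settings is counted; the accuracy of the continuum model is a separate matter.

Carried over unchanged, this pair's difference would be off by 0.2 kcal/mol, within the 1.1 kcal/mol allowed; the ranking is the same both times: the methyl member lies lower in the gas phase and in the conductor-like model of acetonitrile.

How often such an estimate holds was counted on some computed cases of the class; for further cases it may hold less often.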